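Start with the drawing: `[CH2:1]=[N+:7]=[N-:3].Cc1ccc([C:9]#[C:8]C)cc1>>Cc1ccc([C:9]2=[C:8](C)[N:3]=[N:7][CH2:1]2)cc1`. C1 is a methylene carbon bound to N7, and N7 is bound to the end nitrogen N3. On the alkyne, C9 carries the methyl-substituted aryl ring and C8 carries a methyl group. The orientation drawn puts C1 on C9 and N3 on C8: C1-C9 forms, N3-C8 forms, and the product has a ring of five atoms. The step drawn here, read from left to right, is a 1,3-dipolar cycloaddition of a diazo compound to an alkyne.

The forecaster reasoned that the aryl group would polarise the alkyne and place the larger acceptor coefficient on C8. It thought the carbon end of the dipole would prefer C8, so the orientation drawn should be the less favoured one. The forecaster also expected the aryl group on C9 to get in the way of C1. It argued that an internal alkyne would be sluggish because both its ends would have to bend. The forecaster concluded that the barrier should stand above that of the simplest parent addition. For the whole step, the forecaster expected the change from triple bond and dipole to two new single bonds to run strongly downhill. It reasoned that some of that gain would be lost as the aryl conjugation weakened in the ring.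

Now for figures. Unless the sentence names something else, read every energy as electronic energy at ωB97M-V/def2-TZVP on geometries from B3LYP-D3(BJ)/def2-SVP in the gas phase and every barrier as measured from the separated molecules. The saddle point comes out with a 19.3 kcal/mol barrier at ωB97M-V/def2-TZVP//B3LYP-D3(BJ)/def2-SVP in the gas phase, in electronic energy, above the separated molecules. As for the climb, the blind forecast of 24.0 kcal/mol for the barrier in electronic energy above the separated molecules at ωB97M-V/def2-TZVP//B3LYP-D3(BJ)/def2-SVP in the gas phase lies 4.7 kcal/mol over the calculated value.

One saddle point can carry several numbers. Level after level on the same structures (the saddle point and the minima on both sides, from B3LYP-D3(BJ)/def2-SVP), the barrier in electronic energy above the separated molecules in the gas phase reads 16.5 kcal/mol at B3LYP-D3(BJ)/def2-SVP, 21.1 kcal/mol at B3LYP/6-31G(d), 17.9 kcal/mol at M06-2X/6-31G(d), 15.7 kcal/mol at PBE0-D3(BJ)/def2-SVP and 19.3 kcal/mol at ωB97M-V/def2-TZVP. In electronic energy in the gas phase, the change from B3LYP-D3(BJ)/def2-SVP to B3LYP/6-31G(d)//B3LYP-D3(BJ)/def2-SVP raises the barrier, counted from the separated molecules, by 4.6 kcal/mol. Next, in electronic energy in the gas phase, the change from B3LYP-D3(BJ)/def2-SVP to M06-2X/6-31G(d)//B3LYP-D3(BJ)/def2-SVP raises the barrier, counted from the separated molecules, by 1.4 kcal/mol. Finally, in electronic energy in the gas phase, the change from B3LYP-D3(BJ)/def2-SVP to PBE0-D3(BJ)/def2-SVP//B3LYP-D3(BJ)/def2-SVP moves the barrier, counted from the separated molecules, by 0.8 kcal/mol: the two values count as about the same.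

Now to where the step leads. The path shows a reaction energy of -48.2 kcal/mol at B3LYP-D3(BJ)/def2-SVP in the gas phase, in electronic energy, between the minima at the two ends of the path. The step has a reaction energy of -51.9 kcal/mol at ωB97M-V/def2-TZVP//B3LYP-D3(BJ)/def2-SVP in the gas phase, in electronic energy, between the minima at the two ends of the path. The calculation also finds a reaction energy of -55.7 kcal/mol at ωB97M-V/def2-TZVP//B3LYP-D3(BJ)/def2-SVP in the gas phase, in electronic energy, between the separate, relaxed molecules of the two sides. The blind forecast of -46.0 kcal/mol for the reaction energy in electronic energy between the separate, relaxed molecules of the two sides at ωB97M-V/def2-TZVP//B3LYP-D3(BJ)/def2-SVP in the gas phase lies 9.7 kcal/mol over the calculated value.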